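Start with the bonds to be made and broken, by their atom labels, and read them off this reaction: `C[N+:3]([C-:5](Cl)[CH:9]=[CH2:4])=[CH2:1]>>C[N:3]1[C:5](Cl)=[CH:9][CH2:4][CH2:1]1`. As drawn, from left to right, this step is a 1,5-electrocyclisation of a C-vinyl azomethine ylide.

Which bond is new? C1-C4 forms, and it joins the two ends of the reactant's open chain. Which bond breaks? None as drawn: every pair of atoms bonded on the left stays bonded on the right. Three bonds change their order. N3-C1 drops to a single bond, C9-C4 drops to a single bond, and C5-C9 rises to a double bond.

Now, what sits at these atoms in the reactant, `[CH2:4]=[CH:9][C-:5](Cl)[N+:3](=[CH2:1])C`? Walk along the chain from one end. C1 is a methylene end with two hydrogens, double-bonded to N3. N3 bears a methyl group and the formal positive charge, and it has a single bond to C5. C5 bears the formal negative charge and a chlorine atom. It is also joined by a single bond to C9, which carries one hydrogen. C9 is double-bonded to C4, the second methylene end, with two hydrogens of its own. The chlorine and the methyl group stay on their atoms throughout.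

And what do you get? The product, `C[N:3]1[CH2:1][CH2:4][CH:9]=[C:5]1Cl`, has a new five-membered ring of N3, C5, C9, C4 and C1, with the double bond between C5 and C9 and no formal charges left.

Gas phase, electronic energies, barriers from the reactant at its lowest located minimum; the geometries come from B3LYP-D3(BJ)/def2-SVP. From B3LYP/def2-SVP to B3LYP-D3(BJ)/def2-SVP this step's barrier goes from 12.6 kcal/mol to 12.1 kcal/mol: by -0.5 kcal/mol. Eight of ten of the 93 steps of its class computed alike show a move between -1.0 kcal/mol and +0.1 kcal/mol, with a median of -0.5 kcal/mol: this step lies inside that span. The class's median move, -0.5 kcal/mol, is small: what counts on a next step of this class computed alike is the allowance: the barrier at B3LYP/def2-SVP with the median added came within 0.6 kcal/mol of the barrier at B3LYP-D3(BJ)/def2-SVP in eight of ten or more of these steps. For this step the sum is 12.1 kcal/mol and the barrier at B3LYP-D3(BJ)/def2-SVP 12.1 kcal/mol: 0.0 kcal/mol apart, within the allowance; taken as it is, the barrier at B3LYP/def2-SVP misses that at B3LYP-D3(BJ)/def2-SVP by 0.5 kcal/mol; this step is one of the 93 steps counted.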